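Start with what the drawing shows: `CC/[N:9]=[C:3](\C)[CH-:7][N+:2]#[C:4]c1cccc(F)c1>>CC[n:9]1[c:3](C)[cH:7][n:2][c:4]1-c1cccc(F)c1`. C4 carries a phenyl ring with a fluorine on it and is bonded to N2, which bears a formal positive charge. Next to N2 stands C7, a carbon with one hydrogen and a formal negative charge. C7 is bonded to C3, which carries a methyl group and a double bond to N9. N9 carries the ethyl group. C4 and N9 sit at the two ends of this chain, and the drawing joins them: C4-N9 forms. N9, C3, C7, N2 and C4 then make up a ring of five atoms. As drawn, from left to right, this step is a ring closure of a C-imidoyl nitrile ylide to an imidazole.

Any barrier for this step belongs to some level of theory, so what has to be known first is where the structures come from. The saddle point and the minima on both sides were optimised at B3LYP-D3(BJ)/def2-SVP, and every other level here is a single point on those geometries. Two questions stay open. How far does the barrier differ from level to level? And how high is it at each one?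

Unless something else is named, barriers are counted from the reactant at its lowest located minimum and given in electronic energy, in the gas phase, at B3LYP-D3(BJ)/def2-SVP. What does going to ωB97M-V/def2-TZVP do to this barrier? With B3LYP-D3(BJ)/def2-SVP as the reference, ωB97M-V/def2-TZVP//B3LYP-D3(BJ)/def2-SVP moves the barrier, counted from the reactant at its lowest located minimum, by no more than 0.9 kcal/mol, in electronic energy in the gas phase: the two values count as about the same. And what does going to ωB97X-D/6-311+G(d,p) do? With B3LYP-D3(BJ)/def2-SVP as the reference, ωB97X-D/6-311+G(d,p)//B3LYP-D3(BJ)/def2-SVP gives a barrier, counted from the reactant at its lowest located minimum, that is 1.2 kcal/mol higher, in electronic energy in the gas phase.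

A shift says nothing yet about the height of the barrier, so each value has to be brought in by itself. The saddle point of this ring closure comes out with a 1.1 kcal/mol barrier above the reactant at its lowest located minimum, in electronic energy at B3LYP-D3(BJ)/def2-SVP in the gas phase. The first single point yields a 2.0 kcal/mol barrier above the reactant at its lowest located minimum, in electronic energy at ωB97M-V/def2-TZVP//B3LYP-D3(BJ)/def2-SVP in the gas phase. The second single point yields a 2.3 kcal/mol barrier above the reactant at its lowest located minimum, in electronic energy at ωB97X-D/6-311+G(d,p)//B3LYP-D3(BJ)/def2-SVP in the gas phase.

One thing remains to be asked: what separates the two ends of the step in energy? For the optimised structures, the calculation finds a reaction energy of -61.3 kcal/mol between the reactant and the product, each at its lowest located minimum, in electronic energy at B3LYP-D3(BJ)/def2-SVP in the gas phase. The first single point brings a reaction energy of -67.6 kcal/mol between the reactant and the product, each at its lowest located minimum, in electronic energy at ωB97M-V/def2-TZVP//B3LYP-D3(BJ)/def2-SVP in the gas phase. The second brings a reaction energy of -67.1 kcal/mol between the reactant and the product, each at its lowest located minimum, in electronic energy at ωB97X-D/6-311+G(d,p)//B3LYP-D3(BJ)/def2-SVP in the gas phase.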